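`COc1ccc(-c2cc[n:4]cc2)cc1.[CH2:9]1[O:6][O:7]1`

N4-O6 has to be made, and O6-O7 and O6-C9 have to be broken, in `COc1ccc(-c2cc[n:4]cc2)cc1.[CH2:9]1[O:6][O:7]1>>COc1ccc(-c2cc[n+:4]([O-:6])cc2)cc1.[CH2:9]=[O:7]`. The step drawn here, read from left to right, is an oxidation of a pyridine at nitrogen to its N-oxide by a dioxirane.

The pyridine, `COc1ccc(-c2cc[n:4]cc2)cc1`, consists of two six-membered rings. The ring that holds N4 is joined through its carbon para to N4 by a carbon-carbon single bond to a benzene ring, and that benzene ring bears a methoxy group para to the link. N4 is the one nitrogen atom of the molecule. As drawn, it is bonded to two ring carbons, each of which bears one hydrogen, and it has neither a hydrogen of its own nor a formal charge.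

The dioxirane, `[CH2:9]1[O:6][O:7]1`, is a three-membered ring of C9, O6 and O7. C9 bears two hydrogens and is bonded to both oxygens, which are also bonded to each other. Neither oxygen has a formal charge, and the two are alike as drawn; the labels mark O6 as the oxygen that N4 receives, and O7 as the one that remains on C9. O6-O7 is the oxygen-oxygen bond of this ring and O6-C9 is one of its two carbon-oxygen bonds, and the break of these two opens the ring.

In the products, N4 bears O6 through a single bond, N4 with a formal positive charge and O6 with a formal negative charge, while O7-C9 rises to a double bond in formaldehyde.

Measured from the separated molecules, the two barriers share one level, B3LYP-D3(BJ)/def2-SVP, which also gave geometries and harmonic frequencies; each gas counts as ideal, 1 atm, 298.15 K; in this class two molecules meet at the saddle point. Three terms lead from the electronic barrier to the free energy of activation: zero-point energy, thermal enthalpy, and minus the temperature times the entropy, each as a change. The correction of +10.2 kcal/mol carries this step's electronic barrier, 8.8 kcal/mol, to the barrier in free energy, 19.0 kcal/mol. +10.3 kcal/mol is the entropy term by itself: where two molecules moved and turned freely, one unit does so at the saddle point, and the rest has become vibration. Counted over 33 of the class's steps, the correction has a median of +11.9 kcal/mol; the middle four fifths reach from +9.9 kcal/mol to +12.5 kcal/mol; the step told here lies inside that range. The class's lesson for a further step: electronic barrier plus 11.9 kcal/mol for the barrier in free energy; a margin of 2.0 kcal/mol covered at least four in five counted steps. Here: 20.7 kcal/mol by the sum, 19.0 kcal/mol by the calculation: 1.7 kcal/mol apart, inside the margin.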